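`C=C[N:5]=[N+:3]=[N-:4].CC(=O)OCC[C:2]#[CH:9]>>C=C[n:5]1[n:3][n:4][c:2](CCOC(C)=O)[cH:9]1`

`C[N:5]=[N+:3]=[N-:4].CC(=O)OCC[C:2]#[CH:9]>>CC(=O)OCC[c:2]1[n:4][n:3][n:5](C)[cH:9]1`

Read from left to right, both reactions drawn here are of one class: each is a 1,3-dipolar cycloaddition of an azide to an alkyne.

The vinyl member and the methyl member share one alkyne, a terminal alkyne whose internal carbon C2 carries a two-carbon chain ending in an acetate ester, while C9 carries the terminal hydrogen. They also share the azide unit, a chain of three nitrogens: N5 bears the substituent, N3 stands in the centre with a positive formal charge, and N4 is the terminal atom with a negative formal charge. In both members the same two new bonds form, N5-C9 and N4-C2, and no bond breaks; C9-C2, drawn triple in the alkyne, and N3-N4 both remain as bonds of the new ring. The one group changed is the substituent on N5: a vinyl group in the vinyl member, a methyl group in the methyl member. N5 is itself an atom that takes a new bond, so the varied group stands directly on a reacting atom. Each product is a triazole, a ring of five atoms, three of them nitrogen and two of them carbon. In the products the ester chain stands on C2, the varied group stays on N5, and C9 with its hydrogen lies between N5 and C2.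

The kind of energy and the level stay the same throughout: electronic energy, at B3LYP-D3(BJ)/def2-SVP; each structure is the one optimised in the gas phase, with the solvent model added by a single-point calculation; gaps of 1.0 kcal/mol or less are left uncalled; both members' barriers are counted from the separated molecules. In the gas phase the barrier is 14.2 kcal/mol for the vinyl member and 12.9 kcal/mol for the methyl member, a gap of 1.3 kcal/mol with the methyl member as the lower. The vinyl member comes to a barrier of 15.6 kcal/mol in a conductor-like polarizable continuum model of acetonitrile, the methyl member to one of 15.7 kcal/mol; with 0.1 kcal/mol between the two, the barriers are too close to call. Going from the gas phase to the conductor-like model of acetonitrile, the barrier of the vinyl member moves by +1.4 kcal/mol, that of the methyl member by +2.8 kcal/mol; the gap, the methyl member's barrier less the vinyl member's, goes from -1.3 kcal/mol to +0.1 kcal/mol: a move of 1.4 kcal/mol. For the 420 pairs counted in this class, which 327 reactions make up, a gap moves by 0.3 kcal/mol in the median where a barrier moves by 2.0 kcal/mol (sizes alone), and by 0.8 kcal/mol or less in eight pairs of ten; of the 226 pairs whose gap is called in the gas phase, the order in the conductor-like model of acetonitrile is the same in 185, the reverse in none and too close to call in 41; this pair is one of those counted. Where a further pair of the class comes in, the estimate of the gap in the conductor-like model of acetonitrile is the gap in the gas phase, to within 0.8 kcal/mol in eight cases of ten; a barrier by itself moves by 2.0 kcal/mol in the median, at least twice as far as a gap (0.3 kcal/mol); none of these numbers says how accurate the continuum model is. The gap of this pair moves by 1.4 kcal/mol, which lies beyond the 0.8 kcal/mol that covers eight cases of ten; the methyl member has the lower barrier in the gas phase; in the conductor-like model of acetonitrile the two are too close to call.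

How often such an estimate holds was counted on some computed cases of the class; for further cases it may hold less often.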